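`C[B:5](C)[O:3][CH:2]=[CH2:4].C[CH:9]=[O:7]>>C[B:5](C)[O:7][C@H:9](C)[CH2:4][CH:2]=[O:3]`

`C[B:5](C)[O:3][CH:2]=[CH2:4].CC[CH:9]=[O:7]>>CC[C@H:9]([CH2:4][CH:2]=[O:3])[O:7][B:5](C)C`

The two reactions shown share their class: either one, taken from left to right as drawn, is an aldol addition of a boron enolate to an aldehyde over a ring of six in which boron passes from the enolate's oxygen to the aldehyde's.

The same boron enolate, `C[B:5](C)[O:3][CH:2]=[CH2:4]`, stands on the left-hand side of both reactions, with B5 on O3 and a double bond between C2 and C4. Its partner is an aldehyde with C9 double-bonded to O7: `C[CH:9]=[O:7]` in the methyl member, `CC[CH:9]=[O:7]` in the ethyl member. Each right-hand side holds one molecule: `C[B:5](C)[O:7][C@H:9](C)[CH2:4][CH:2]=[O:3]` for the methyl member, `CC[C@H:9]([CH2:4][CH:2]=[O:3])[O:7][B:5](C)C` for the ethyl member. The changes are the same in both members. Two bonds are new: C4-C9 forms and joins the two carbon chains, and B5-O7 forms and puts boron on the old aldehyde oxygen. O3-B5 breaks, and the enolate oxygen has lost its boron. C2-O3 rises to a double bond, and C2 now heads a new aldehyde group. C4-C2 drops to a single bond, and O7-C9 drops to a single bond. The one group that is changed sits on C9: a methyl group in the methyl member, an ethyl group in the ethyl member. On the left-hand side it sits on C9 as the aldehyde carbon; on the right-hand side it sits on the same atom, which now carries C4 and O7 by single bonds.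

Reaction energies are ranked with their signs, the more negative being the lower, and not ranked at 1.0 kcal/mol or less apart; what is compared throughout is the electronic reaction energy in the gas phase; the structures of reactants and products were optimised once, at B3LYP-D3(BJ)/def2-SVP, and both levels use them; one definition serves both members: right-hand side less left-hand side, taken between the separate, relaxed molecules of the two sides.

At B3LYP-D3(BJ)/def2-SVP, -28.0 kcal/mol is computed as the reaction energy of the methyl member, -26.7 kcal/mol as that of the ethyl member: the methyl member is lower in reaction energy by 1.3 kcal/mol.

The methyl member has a reaction energy of -26.6 kcal/mol at ωB97M-V/def2-TZVP, the ethyl member one of -25.8 kcal/mol: too close to call, the difference being 0.8 kcal/mol.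

The difference, the ethyl member's reaction energy less the methyl member's, is what a formal exchange would cost or give: the ethyl member's reaction forwards together with the methyl member's backwards.

As the level changes, the methyl member's reaction energy shifts by +1.4 kcal/mol, the ethyl member's by +0.9 kcal/mol; the difference reads +1.3 kcal/mol at B3LYP-D3(BJ)/def2-SVP and +0.8 kcal/mol at ωB97M-V/def2-TZVP and so changes by 0.5 kcal/mol.

For this class the count runs over 43 pairs, which draw on 38 reactions: this change of level shifts a reaction energy by 1.4 kcal/mol and the difference within a pair by 0.3 kcal/mol, median sizes; in eight pairs out of ten the difference changes by at most 0.8 kcal/mol; a lower member can be named at B3LYP-D3(BJ)/def2-SVP in 29 pairs: at ωB97M-V/def2-TZVP the same member is lower in 27, the other in none, and the call is too close in 2; this pair was itself counted for the class.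

For one more pair from the class, take the difference at ωB97M-V/def2-TZVP to be its value at B3LYP-D3(BJ)/def2-SVP: within 0.8 kcal/mol of that value eight times out of ten; the lower member stays the lower in 27 of 29 pairs that can be ranked; single reaction energies are shifted at least twice as much, 1.4 kcal/mol against 0.3 kcal/mol in the median; the counts compare one setting with the other and give no verdict on either level.

For this pair the rule is off by 0.5 kcal/mol, a miss within the 0.8 kcal/mol that covers eight pairs in ten; the methyl member lies lower at B3LYP-D3(BJ)/def2-SVP, while at ωB97M-V/def2-TZVP no lower member can be named.

How often such an estimate holds was counted on some computed cases of the class; for further cases it may hold less often.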